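The forecaster sees the drawing and the question, and nothing more: the structures, the bonds that change, the level and the medium. The numbers of the calculation stay out of its sight, energies and lengths alike. Let us stand where it stands and put the step on the board.

Here is the step: `O=[N+]([O-])c1cccc(-c2ccc(-[c:1]3[o:7][c:6](=O)[s:8][n:3]3)cc2)c1>>O=[C:6]=[O:7].O=[N+]([O-])c1cccc(-c2ccc([C:1]#[N+:3][S-:8])cc2)c1`. We read the left side slowly. A five-membered ring runs from C1 through O7, C6, S8 and N3 and closes back on C1. C6 carries a carbonyl oxygen, and C1 carries an aryl group that ends in a nitrophenyl ring. On the right side stand carbon dioxide, built from C6, O7 and that carbonyl oxygen, and a nitrile sulfide with C1, N3 and S8 in a row. Two ring bonds have to break, C1-O7 and S8-C6.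

The step drawn here, read from left to right, is a loss of carbon dioxide from a 1,3,4-oxathiazol-2-one to a nitrile sulfide.

What can a mind do with this much? The forecaster reasoned that the barrier would depend on how much the ring would have to be distorted before the two fragments could separate. It reasoned that the nitrile sulfide would be a high-energy dipole and that forming it would cost electronic energy, even with carbon dioxide as the stable partner. The forecaster argued that the carbon-sulfur bond would be long and weak from the start and that sulfur would take on developing negative charge easily, so S8-C6 should be strongly stretched at the transition state. The forecaster expected C1-O7 to lengthen against the stabilisation that the aryl group should give C1, and that bond should be only moderately stretched. The forecaster concluded that the transition state would be central, with the products not dramatically far from it in energy.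

Now we go to the calculation, one bond at a time. We take the oxygen side of the ring, where the calculation has C1-O7 at 1.37 Å at the reactant end of the path and C1-O7 at 2.04 Å at the transition state. The forecast of 1.85 Å for C1-O7 came out 0.19 Å too short.

On the sulfur side the optimised structures give S8-C6 at 1.79 Å at the reactant end of the path and S8-C6 at 2.21 Å at the transition state. The forecast of 2.35 Å for S8-C6 came out 0.14 Å too long, which counts as a hit.

How far have the two breaking bonds come? By bond order is meant the Wiberg bond order in the IAO basis, by charge the IAO charge, at B3LYP-D3(BJ)/def2-SVP. The saddle point carries a C1-O7 bond order of 0.27 at the transition state and an S8-C6 bond order of 0.51. Inside the two fragments now taking shape we find a C1-N3 bond order of 2.21 and a C6-O7 bond order of 1.55. Let us also write down the atoms of the departing carbon dioxide. The carbonyl carbon has a charge of 0.37 e on C6 at the reactant end of the path and a charge of 0.52 e on C6 at the transition state. For the ring oxygen we note a charge of -0.30 e on O7 at the reactant end of the path and a charge of -0.43 e on O7 at the transition state.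

Back to the bonds that break, and to their progress. C1-O7 stands at 74% of its change in bond order, and S8-C6 stands at 51% of its change in bond order. On average the two breaking bonds stand at 62% of their change in bond order. At the transition state, C1-O7 is further along than S8-C6. The blind forecast that the transition state would be central does not hold: this is a late transition state.

That leaves the energy, and we need our convention on the board. Unless something else is named, an energy here is an electronic energy at ωB97M-V/def2-TZVP on geometries from B3LYP-D3(BJ)/def2-SVP in the gas phase, and a barrier is counted from the minimum at the reactant end of the path. The path runs in one stage. For the step as a whole the calculation gives a reaction energy of 17.8 kcal/mol in electronic energy between the minima at the two ends of the path at ωB97M-V/def2-TZVP//B3LYP-D3(BJ)/def2-SVP in the gas phase. For the climb to the saddle point we arrive at a barrier in electronic energy above the minimum at the reactant end of the path at ωB97M-V/def2-TZVP//B3LYP-D3(BJ)/def2-SVP in the gas phase that comes to 42.1 kcal/mol. The blind forecast of 32.0 kcal/mol for the barrier in electronic energy above the minimum at the reactant end of the path at ωB97M-V/def2-TZVP//B3LYP-D3(BJ)/def2-SVP in the gas phase came out 10.1 kcal/mol too low.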